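Notes to self on the ring closure of `FC(F)(F)[C:7]#[N+:1][O-:8]` with `CO/[CH:5]=[CH:6]/C#N` to give `CO[C@@H:5]1[O:8][N:1]=[C:7](C(F)(F)F)[C@H:6]1C#N`.

Start with what sits where. In the three-atom unit C7, N1, O8, the carbon C7 carries the trifluoromethyl group and is drawn with a triple bond to N1. N1 has the formal positive charge and O8 the formal negative one. In the alkene, C5 carries the methoxy group and C6 carries the cyano group, and the two groups are drawn trans across the double bond. So each end of the alkene has its own substituent, and each end of the three-atom unit is a different element.

Now the bonds. In the product C7 is joined to C6 and O8 is joined to C5. C7-C6 forms and O8-C5 forms. C7-N1 drops to a double bond and C6-C5 drops to a single bond. The product ring as drawn has five members, with the cyano-bearing carbon next to the trifluoromethyl-bearing carbon and the methoxy-bearing carbon next to the ring oxygen.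

Questions for the walk along the path. How long are the two forming contacts near the start of the bond-changing stretch, and what has the energy come to there? Where on that stretch does the transition state lie? Do the two new bonds change together or one after the other? How high is the barrier?

Conventions, so I do not mix things up later: charges are IAO charges and bond orders are Wiberg bond orders in the IAO basis. Also, energies are given in electronic energy at B3LYP-D3(BJ)/def2-SVP in the gas phase, unless something else is named, and a barrier is counted from the complex of the two partners.

Look at the reactant end of the stretch, watching the distances from C7 to C6 and from O8 to C5. In the calculation, 1% into the stretch of the path in which the bonds change, the electronic energy at B3LYP-D3(BJ)/def2-SVP in the gas phase stands at 7.7 kcal/mol above the complex of the two partners; C7-C6 is 2.53 Å long (bond order 0.06), O8-C5 is 2.68 Å long (0.05).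

Next thing to look for is the top of the profile, with the five reacting atoms C7, N1, O8, C5 and C6 arranged as a ring. Same two contacts, same two bond orders, read side by side. As for its place, the transition state lies at 27% of the stretch of the path in which the bonds change. At that place, 27% into the stretch of the path in which the bonds change, the electronic energy at B3LYP-D3(BJ)/def2-SVP in the gas phase stands at 12.9 kcal/mol above the complex of the two partners; C7-C6 is 2.19 Å long (bond order 0.29), O8-C5 is 2.46 Å long (0.17).

The height of that top is worth writing down at both levels, right next to each other. The path itself has a barrier in electronic energy above the complex of the two partners at B3LYP-D3(BJ)/def2-SVP in the gas phase that comes to 12.9 kcal/mol. The single point on the same geometry yields a barrier in electronic energy above the complex of the two partners at ωB97M-V/def2-TZVP//B3LYP-D3(BJ)/def2-SVP in the gas phase that comes to 16.2 kcal/mol.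

That leaves the question of sequence over the whole path, from reactant end to product end. Each new bond has a computed midpoint of its change. For the carbon-carbon contact, C7-C6 reaches half of its change at 39% of the stretch of the path in which the bonds change. For the oxygen-carbon contact, O8-C5 reaches half of its change at 59% of that stretch. The computed verdict on sequence: along the path C7-C6 changes before O8-C5.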